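Two bonds to track in `C[Si](C)(C)OC[CH2:3][N+:7]#[C-:2]>>C[Si](C)(C)OC[CH2:3][C:2]#[N:7]`: C3-C2 forms and C3-N7 breaks. The step drawn here, read from left to right, is a rearrangement of an isocyanide to a nitrile.

Reading the reactant `[C-:2]#[N+:7][CH2:3]CO[Si](C)(C)C` from the silicon end, for my own later use: silicon carries three methyl groups and one oxygen, so this end of the molecule is a trimethylsilyl ether. The oxygen links silicon to an unlabelled methylene carbon, and that methylene is bonded to C3, a second methylene. So the chain between oxygen and nitrogen is two carbons long, and C3 is the carbon of the pair that is bonded to nitrogen.

C3 has four neighbours as drawn: two hydrogens, the unlabelled methylene carbon and N7. Beyond the chain and its two hydrogens, C3 bears no substituent; the ether oxygen stands two bonds from C3, and silicon stands three bonds from it. N7 has two neighbours, C3 and C2, and carries a formal positive charge. C2 is the terminal atom: its one neighbour is N7, to which it is triple-bonded, it bears no hydrogen, and it carries a formal negative charge. The two formal charges are on adjacent atoms, and the molecule as a whole is neutral.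

Now what stays as drawn: the silicon-oxygen bond, the oxygen-carbon bond, the methyl groups and the hydrogens on C3 are all untouched, and C2 and N7 are triple-bonded on both sides of the arrow. No atom enters or leaves, so reactant and product are isomers.

In the product `C[Si](C)(C)OC[CH2:3][C:2]#[N:7]` the new bond is C3-C2: C3 bears C2 in place of N7, C2 bears C3 and N7, N7 is the terminal atom of a cyano group, and the formal charges are gone.

In this class one molecule passes through the saddle point; level, geometries and harmonic frequencies: B3LYP-D3(BJ)/def2-SVP; an ideal gas, 298.15 K, 1 atm; barriers count from the reactant at its lowest located minimum. A Gibbs free energy of activation adds to the electronic barrier the changes in zero-point energy, thermal enthalpy and, times minus the temperature, entropy. In electronic energy 44.2 kcal/mol, in free energy 42.3 kcal/mol: this reaction's correction comes to -1.9 kcal/mol. 192 reactions counted for the class: a median correction of -1.5 kcal/mol, four in five between -1.9 kcal/mol and -1.3 kcal/mol; here it lies at the lower end of that range. What to try on a further reaction of the class: take off 1.5 kcal/mol, allow a margin of 0.4 kcal/mol; at least four cases in five stayed inside that. For this reaction the median correction gives 42.7 kcal/mol, the computed barrier 42.3 kcal/mol: a gap of 0.4 kcal/mol, inside the margin.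

How often such an estimate holds was counted on some computed cases of the class; for further cases it may hold less often.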